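`CC(C)/[CH:3]=[S+:4]/[O-:6].C[Si](C)(C)[C:9]#[CH:8]`

What happens when this sulfine meets the alkyne, where is the top of the climb, and how do the new bonds come in?

Begin with the ring of five atoms in which the bonds change, C3, S4, O6, C8 and C9, in the reaction `CC(C)/[CH:3]=[S+:4]/[O-:6].C[Si](C)(C)[C:9]#[CH:8]>>CC(C)[C@H:3]1[S:4][O:6][CH:8]=[C:9]1[Si](C)(C)C`. The step drawn here, read from left to right, is a 1,3-dipolar cycloaddition of a sulfine (a thiocarbonyl oxide) to an alkyne.

Read the left side atom by atom. In the sulfine, C3 carries one hydrogen and the isopropyl group and is double-bonded to S4. S4 carries the positive charge and is joined to O6, which carries the negative charge. In the alkyne, C9 carries the trimethylsilyl group and is triple-bonded to C8, and C8 carries the terminal hydrogen.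

Now read the right side. C3 is a ring carbon with a single bond to S4 and a new bond to C9. O6 has a new bond to C8. C8 and C9 are joined by a double bond inside the ring, with the trimethylsilyl group still on C9. The ring runs C3, S4, O6, C8, C9 and back to C3, and C3 is a stereocentre as drawn.

Two bonds form, then: C3-C9 and O6-C8. Each joins an end of the sulfine's chain of three atoms to an end of the alkyne: C3 goes to the silicon-bearing carbon C9, and O6 goes to the hydrogen-bearing carbon C8. C3-S4 drops to a single bond, and C9-C8 drops to a double bond.

Now to the calculation. Energies are given in electronic energy at B3LYP-D3(BJ)/def2-SVP in the gas phase, unless something else is named, and a barrier is counted from the complex of the two partners. By bond order is meant the Wiberg bond order in the IAO basis, by charge the IAO charge.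

Walk along the path from the reactant end. Take C3-C9 and O6-C8 on the climb: at 26% of the stretch of the path in which the bonds change the electronic energy at B3LYP-D3(BJ)/def2-SVP in the gas phase is 14.6 kcal/mol above the complex of the two partners, with C3-C9 at 2.48 Å (bond order 0.16), O6-C8 at 2.22 Å (0.19).

Where does the transition state lie? The transition state lies at 41% of the stretch of the path in which the bonds change. Judged by how far the bond changes have come, the transition state is early.

How high does that saddle point stand? The calculation gives a barrier of 16.9 kcal/mol in electronic energy above the complex of the two partners at B3LYP-D3(BJ)/def2-SVP in the gas phase. The same saddle point carries a barrier of 24.6 kcal/mol in electronic energy above the complex of the two partners at ωB97M-V/def2-TZVP//B3LYP-D3(BJ)/def2-SVP in the gas phase.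

Do C3-C9 and O6-C8 change together or one after the other? C3-C9 and O6-C8 are about equally far along at the transition state. C3-C9 is half changed at 53% of the stretch of the path in which the bonds change, and O6-C8 is half changed at 54% of that stretch. The path has a single stage.

Past the saddle point, look again at C3, C9, O6 and C8: at 76% of the stretch of the path in which the bonds change the electronic energy at B3LYP-D3(BJ)/def2-SVP in the gas phase is 9.8 kcal/mol below the complex of the two partners, with C3-C9 at 1.96 Å (bond order 0.80), O6-C8 at 1.57 Å (0.89). The point at 76% of that stretch is not the path's end: its energy stands 45.6 kcal/mol above the minimum at the product end of the path. The step has a reaction energy of -55.4 kcal/mol in electronic energy between the minima at the two ends of the path at B3LYP-D3(BJ)/def2-SVP in the gas phase. A basis as small as def2-SVP describes oxidised sulfur poorly. With the geometries unchanged, a better level, ωB97M-V/def2-TZVP, gives this step a reaction energy of -44.3 kcal/mol.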